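In `[H]/N=C\[N+:9](N)=[C-:5]\[H]`, C5 carries one hydrogen and a formal minus charge, and it is double-bonded to N9, which carries a formal plus charge. N9 bears two other groups: an amino group, and a carbon with one hydrogen of its own that is double-bonded to an imine nitrogen, itself carrying a hydrogen. In `C#[CH:2]`, which is acetylene, C2 holds H2 and a triple bond to the other carbon, and that carbon has its own hydrogen. The whole step as drawn: `[H]/N=C\[N+:9](N)=[C-:5]\[H].C#[CH:2]>>[H]/N=C\[N:9](N)[CH2:5][C:2]#C`. Steps of two public data sets, computed anew, with the same pattern of forming, breaking and order-changing bonds between the same elements make up its class.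

Now the changes, bond by bond. Two bonds form, and both end on C5: C5-H2 and C5-C2. One bond breaks: C2-H2. In the same step C5-N9 drops to a single bond. H2 is the one hydrogen that changes partner. The hydrogen already on C5 and the hydrogen on the other alkyne carbon stay on their atoms. The carbon-carbon triple bond of acetylene is drawn on both sides of the arrow, and the amino group and the imine-bearing carbon on N9 are also drawn unchanged. So all the bond changes sit at C5, C2, H2 and N9. At the saddle point, C5, C2 and H2 form a three-membered ring, and the C5-N9 bond lies outside it. The formal charges on C5 and N9 are gone in `[H]/N=C\[N:9](N)[CH2:5][C:2]#C`. There C5 bears the former H2, its original hydrogen, N9 and C2, and C2 is the inner carbon of an ethynyl group.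

On geometries from B3LYP-D3(BJ)/def2-SVP throughout: electronic energies in the gas phase, with barriers from the separated molecules. The barrier of this step: 23.4 kcal/mol at M06-2X/def2-TZVP; 23.1 kcal/mol at ωB97M-V/def2-TZVP; the move, -0.3 kcal/mol. Eight of ten of the 48 steps of its class computed alike show a move between +0.1 kcal/mol and +1.9 kcal/mol, with a median of +1.0 kcal/mol: this step lies under the lower end of that span. What to allow for on a next step of this class computed alike: 0.9 kcal/mol around the barrier at M06-2X/def2-TZVP with the class's median added, as in eight of ten or more of these steps. For this step the sum is 24.4 kcal/mol and the barrier at ωB97M-V/def2-TZVP 23.1 kcal/mol: 1.3 kcal/mol apart, outside the allowance; without the median added the miss is 0.3 kcal/mol; this step is one of the 48 steps counted.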